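Both paths start from the same two molecules, `Cl[C:7](=[CH2:6])[CH:1]=[O:5]` and `CO[C:9](OC)=[CH2:3]`, and they share a set of changes. C7-C1 rises to a double bond. C6-C7, C1-O5 and C9-C3 each drops to a single bond. Either way, the two molecules end up joined in a six-membered ring that holds one oxygen, and the chlorine stays on a carbon of the new double bond.

What has to be known next is where the paths part. In `[CH2:6]=[C:7](Cl)[CH:1]=[O:5]` the reacting ends are the methylene carbon C6 and the carbonyl oxygen O5. In `[CH2:3]=[C:9](OC)OC` they are the methylene carbon C3 and C9, the carbon that bears both methoxy groups. Two pairings are open, and each forms two new bonds. Path 2, `Cl[C:7](=[CH2:6])[CH:1]=[O:5].CO[C:9](OC)=[CH2:3]>>CO[C:9]1(OC)[CH2:6][C:7](Cl)=[CH:1][O:5][CH2:3]1`, forms C6-C9 and O5-C3. Path 1, `Cl[C:7](=[CH2:6])[CH:1]=[O:5].CO[C:9](OC)=[CH2:3]>>CO[C:9]1(OC)[O:5][CH:1]=[C:7](Cl)[CH2:6][CH2:3]1`, forms C6-C3 and O5-C9. The products differ accordingly: in `CO[C:9]1(OC)[CH2:3][CH2:6][C:7](Cl)=[CH:1][O:5]1` C9 carries three oxygens, O5 among them, while in `CO[C:9]1(OC)[CH2:3][O:5][CH:1]=[C:7](Cl)[CH2:6]1` it carries the two methoxy oxygens alone and stands between the methylene carbons C6 and C3.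

That leaves three things to settle, and the drawings settle none of them. How far apart are the new bonding partners at each transition state? Has each path moved its two new bonds by a like amount? And how high is each barrier?

Start with the lengths on path 2. The optimised structure has lengths of 2.08 Å for C6-C9 and 2.01 Å for O5-C3 at the transition state of path 2. What a length leaves open is how much bond exists at that point. That takes the bond order. Bond orders are Wiberg bond orders in the IAO basis, at B3LYP-D3(BJ)/def2-SVP. On that scale, C6-C9 has covered 46% of the way to its product bond order at the transition state of path 2, and O5-C3 has covered 43% of the way to its product bond order.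

Does path 1 look the same at its saddle point? The structure there has lengths of 1.99 Å for C6-C3 and 2.92 Å for O5-C9 at the transition state of path 1. In bond order, C6-C3 has covered 50% of the way to its product bond order, and O5-C9 has covered 6% of the way to its product bond order.

Geometry says nothing yet about what either path needs in energy. That is the third question. What follows is electronic energy at ωB97M-V/def2-TZVP on geometries from B3LYP-D3(BJ)/def2-SVP in the gas phase wherever nothing else is named, with each barrier counted from the separated molecules. Set against each other, going from path 2 to path 1 lowers the barrier in electronic energy above the separated molecules at ωB97M-V/def2-TZVP//B3LYP-D3(BJ)/def2-SVP in the gas phase by 25.7 kcal/mol, from 35.8 kcal/mol to 10.1 kcal/mol. Read from these barriers, path 1 is favoured over path 2, of the paths computed.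

The transition states themselves still have to be compared. Where does each one stand between the starting molecules and its product? The transition state of path 2 is central, and the transition state of path 1 is early. Within path 1, how do the two new bonds stand to one another? C6-C3 is further along than O5-C9 at the transition state of path 1.

What about the products at the far side of each path? The reaction energy in electronic energy between the separate, relaxed molecules of the two sides at ωB97M-V/def2-TZVP//B3LYP-D3(BJ)/def2-SVP in the gas phase on path 2, -30.2 kcal/mol, is higher than that on path 1, -39.5 kcal/mol.

One check remains for a sceptic: how much does the comparison of barriers hang on the level of the energies? The barrier in electronic energy above the separated molecules at B3LYP-D3(BJ)/def2-SVP in the gas phase on path 1, 1.8 kcal/mol, is lower than that on path 2, 27.2 kcal/mol.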